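What happens to this cycloaddition when the vinyl group on the azide is swapped for an ethyl group?

Let us start with the drawing, before any number: `C=C[N:4]=[N+:2]=[N-:3].C/[CH:9]=[CH:6]\[N+](=O)[O-]>>C=C[N:4]1[N:2]=[N:3][C@@H:6]([N+](=O)[O-])[C@H:9]1C`. The azide of the vinyl member is `C=C[N:4]=[N+:2]=[N-:3]`, that of the ethyl member is `CC[N:4]=[N+:2]=[N-:3]`, and the other molecule in both reactions is `C/[CH:9]=[CH:6]\[N+](=O)[O-]`. The azide chain runs N4, N2, N3. The vinyl or ethyl group sits on N4. The new bond N4-C9 forms at this same atom. At the other end of the chain, the new bond N3-C6 forms. C9 carries the methyl group and C6 carries the nitro group, in both members. The drawn product is a five-membered ring. The group you changed stands directly on an atom that gains a bond, and nothing else in the two reactions differs.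

That gives us a few questions. What does the swap do to the barrier? What happens at N4-C9, the bond on the changed atom, and what happens at N3-C6, at the far end of the azide? And where does the step end?

Energies come next, and one convention serves them all: unless something else is named, an energy here is an electronic energy at ωB97M-V/def2-TZVP on geometries from B3LYP-D3(BJ)/def2-SVP in the gas phase, and a barrier is counted from the separated molecules. For the barrier itself, from the vinyl member to the ethyl member the barrier in electronic energy above the separated molecules at ωB97M-V/def2-TZVP//B3LYP-D3(BJ)/def2-SVP in the gas phase goes down by 2.0 kcal/mol, from 18.5 kcal/mol to 16.5 kcal/mol.

Now let us look at the two transition states. By bond order is meant the Wiberg bond order in the IAO basis, by charge the IAO charge, at B3LYP-D3(BJ)/def2-SVP. In the calculation, the transition state is early in both members. Take N4-C9 on the changed atom, then N3-C6 at the other end of the azide, and then the two carbons that receive these bonds, C9 and C6. How far has each bond come in each member, and what charge do those carbons carry? Here the finding is plain: the two members are about the same in the share of its change in bond order that N4-C9 has made, the share of its change in bond order that N3-C6 has made, the charge on C9 and the charge on C6, all at the transition state.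

The nitrogen ends of the azide still deserve a look. On the changed atom the calculation has a charge of -0.16 e on N4 at the transition state of the vinyl member, beside a charge of -0.18 e on N4 at the transition state of the ethyl member. At the far end of the chain stand a charge of -0.12 e on N3 at the transition state of the vinyl member and a charge of -0.14 e on N3 at the transition state of the ethyl member.

Where does the step end? The reaction energy in electronic energy between the separate, relaxed molecules of the two sides at ωB97M-V/def2-TZVP//B3LYP-D3(BJ)/def2-SVP in the gas phase for the vinyl member, -30.6 kcal/mol, and that for the ethyl member, -30.8 kcal/mol, are about the same.

The two barriers appear once more from the geometry calculation itself, where the barrier in electronic energy above the separated molecules at B3LYP-D3(BJ)/def2-SVP in the gas phase for the vinyl member, 12.8 kcal/mol, is higher than that for the ethyl member, 11.1 kcal/mol.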